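Start with what is drawn. The reactant `[H]/N=[CH:9]\[CH2:4][CH:7]([OH:6])[OH:10]` is an imine whose carbon C9 carries the hydrogen H9. Next to C9 sits the methylene carbon C4, and C4 is joined to C7, a carbon that bears the hydrogen H7 and two hydroxyl groups, O6 and O10. The products are `[H]/[O+:6]=[C-:7]\[OH:10]`, `[CH2:4]=[C:9]=N` and `[H][H]`. To get there, three bonds must go and one must come. C7-H7 breaks, C9-H9 breaks, C7-C4 breaks, and H7-H9 forms. The atoms H9, C9, C4, C7 and H7 make up a ring of five at the transition state.

What would one say from the structures alone? The forecaster reasoned that a step with this many bond changes in a single pass should cost a great deal of energy. The forecaster thought that H7 would behave like a hydride, since the two oxygens on C7 were thought to push electron density toward that carbon. It reasoned that H9 would be the more proton-like partner. The forecaster expected H7 to move toward H9 while the link between C7 and C4 would loosen alongside. It expected the bond from C9 to H9 to give way only once the contact between the two hydrogens would be built up. The forecaster judged the products to be high in energy, so the transition state should look like them. From the uneven timing it expected the path to look staged.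

Now the path itself, from the reactant end. Two conventions are needed beforehand. On energies: unless something else is named, an energy here is an electronic energy at B3LYP-D3(BJ)/def2-SVP in the gas phase, and a barrier is counted from the minimum at the reactant end of the path. On bonding: the bond orders are of Wiberg's kind, in the IAO basis.

The place to begin is the start of the stretch, with an eye on the distance between the two hydrogens and on the three bonds that have to go. In the calculation, 3% into the stretch of the path in which the bonds change, the electronic energy at B3LYP-D3(BJ)/def2-SVP in the gas phase stands at 46.6 kcal/mol above the minimum at the reactant end of the path; H7-H9 is 1.71 Å long (bond order 0.01), C7-H7 is 1.11 Å long (0.90), C9-H9 is 1.12 Å long (0.89), C7-C4 is 1.92 Å long (0.82).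

The thing to watch next is the same four contacts at the top of the climb, above all the pair of hydrogens and the carbon-carbon link. The calculation finds that 46% into that stretch the energy stands at 114.6 kcal/mol; H7-H9 is 0.87 Å long (bond order 0.69), C7-H7 is 1.66 Å long (0.25), C9-H9 is 1.94 Å long (0.16), C7-C4 is 2.08 Å long (0.42). This is the saddle point: the transition state comes at 46% of the stretch of the path in which the bonds change.

How do the bonds stand against one another there? According to the calculation, C7-H7 and H7-H9 are about equally far along at the transition state. For the carbon-carbon link, at the transition state, C7-H7 is further along than C7-C4, and at the transition state, C7-C4 is less advanced than C9-H9.

Where along the stretch does each bond pass its midpoint? For the two bonds to hydrogen that go, C9-H9 is half changed at 30% of the stretch of the path in which the bonds change and C7-H7 is half changed at 34% of that stretch. For the other two, H7-H9 is half changed at 36% of that stretch and C7-C4 is half changed at 41% of that stretch. On the sequence: the blind forecast that H7-H9 would change before C9-H9 along the path has the numbers leaning against it: they put C9-H9 ahead, though not by enough on every measure for a firm call. On the course of the path: the forecast that the path would run in two stages does not hold: the path runs in one stage. On the place of the saddle point: the forecast that the transition state would be late holds: judged by how far the bond changes have come, the transition state is late.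

That leaves the height of the climb. The calculation gives a 114.6 kcal/mol barrier in electronic energy above the minimum at the reactant end of the path at B3LYP-D3(BJ)/def2-SVP in the gas phase. On the same geometries the calculation also gives a 123.2 kcal/mol barrier in electronic energy above the minimum at the reactant end of the path at ωB97M-V/def2-TZVP//B3LYP-D3(BJ)/def2-SVP in the gas phase. On the height: the blind forecast of 85.0 kcal/mol for the barrier in electronic energy above the minimum at the reactant end of the path at B3LYP-D3(BJ)/def2-SVP in the gas phase came out 29.6 kcal/mol too low.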